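Methyl groups and a substituted benzene ring stand at the reacting atoms of `C/[N:3]=[C:2](\C)[O:1][c:7]1ccc(C(=O)C(F)(F)F)cc1>>C[N:3]([C:2](C)=[O:1])[c:7]1ccc(C(=O)C(F)(F)F)cc1`. As drawn, from left to right, this step is a Chapman rearrangement.

What is the reactant? It is an aryl imidate. C2 carries a methyl group, a single bond to O1 and a double bond to N3. Besides that double bond, N3 carries one methyl group. O1 links C2 to C7, a carbon of the benzene ring.

What else does the ring carry? The two ring carbons next to C7 each bear one hydrogen. At the para position, across the ring from C7, stands a trifluoroacetyl group: a ketone carbonyl joined to a trifluoromethyl group. This group lies outside the reacting atoms and appears unchanged on both sides of the arrow.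

Which bonds change? C7-N3 forms, and C7-O1 breaks. O1-C2 rises to a double bond, and C2-N3 drops to a single bond. One bond thus forms, one breaks and two change their order. The ring keeps its bonds, and so do the methyl groups.

What is new in the product? The product is a tertiary amide. N3 now bears three carbons: its methyl group, C2 and the ring carbon C7. C2 has become the carbonyl carbon of an acetyl group, and O1 is bonded to C2 alone.

Both barriers are electronic energies in the gas phase, counted from the reactant at its lowest located minimum, on geometries from B3LYP-D3(BJ)/def2-SVP.

This step's barrier reads 34.8 kcal/mol at B3LYP/def2-SVP and 34.4 kcal/mol at B3LYP-D3(BJ)/def2-SVP, a move by -0.4 kcal/mol.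

For that change the class's median is -0.3 kcal/mol over 117 steps computed alike; eight of ten lie between -1.6 kcal/mol and +0.2 kcal/mol; this step lies inside that span.

Between B3LYP/def2-SVP and B3LYP-D3(BJ)/def2-SVP the class's median move is small, -0.3 kcal/mol: on a next step of this class computed alike it is the allowance that counts: 1.3 kcal/mol around the barrier at B3LYP/def2-SVP with the median added, as in eight of ten or more of these steps.

For this step the sum is 34.5 kcal/mol and the barrier at B3LYP-D3(BJ)/def2-SVP 34.4 kcal/mol: 0.1 kcal/mol apart, within the allowance; with nothing added the two barriers lie 0.4 kcal/mol apart; this step is itself among the 117 steps counted.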